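`[CH:1]#[N+:7][NH-:5].CC[CH:3]=[C:9](C)C`

Two bonds have to be made, C1-C9 and N5-C3, and here is the reaction as drawn: `[CH:1]#[N+:7][NH-:5].CC[CH:3]=[C:9](C)C>>CC[C@H:3]1[NH:5][N:7]=[CH:1][C:9]1(C)C`. No atom pair comes apart. C9-C3 drops to a single bond, and C1-N7 is drawn triple on the left and double on the right. In `[CH:1]#[N+:7][NH-:5]` the chain C1, N7, N5 carries a formal plus on N7 and a formal minus on N5. In `CC[CH:3]=[C:9](C)C` C3 bears an ethyl group and C9 bears two methyl groups. New bonds join C1 to C9 and N5 to C3, and the atoms C3, N5, N7, C1 and C9 end up in one ring in `CC[C@H]1NN=CC1(C)C`. As drawn, from left to right, this step is a 1,3-dipolar cycloaddition of a nitrile imine to an alkene.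

What I want from a computed result is plain: how high is the pass between these two molecules and that ring, and how much of that height depends on the level someone picked?

At the saddle point the reacting atoms form a ring of five atoms. That saddle point and the minima on both sides were optimised at B3LYP-D3(BJ)/def2-SVP, and every other level here is a single point on those geometries. The setting, unless another is named: electronic energy, B3LYP-D3(BJ)/def2-SVP, the gas phase, with a barrier measured from the separated molecules.

I start with what each other level does to the barrier, and leave the barriers themselves for afterwards. The first single point keeps the functional and swaps the basis set. Set against B3LYP-D3(BJ)/def2-SVP, B3LYP-D3(BJ)/def2-TZVP//B3LYP-D3(BJ)/def2-SVP raises the barrier, counted from the separated molecules, by 2.4 kcal/mol; both barriers are in electronic energy in the gas phase. The second swaps the functional and the basis set both. Set against B3LYP-D3(BJ)/def2-SVP, M06-2X/6-31G(d)//B3LYP-D3(BJ)/def2-SVP raises the barrier, counted from the separated molecules, by 1.3 kcal/mol; both barriers are in electronic energy in the gas phase. The third is another functional again, on the basis set of the first single point. Set against B3LYP-D3(BJ)/def2-SVP, ωB97X-D/def2-TZVP//B3LYP-D3(BJ)/def2-SVP raises the barrier, counted from the separated molecules, by 5.3 kcal/mol; both barriers are in electronic energy in the gas phase.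

A barrier quoted to me from a paper is always a barrier at some level, and this one saddle point carries four. On the geometries optimised at B3LYP-D3(BJ)/def2-SVP, the saddle point's and those of the minima on both sides, the barrier in electronic energy above the separated molecules in the gas phase comes to 7.2 kcal/mol at B3LYP-D3(BJ)/def2-SVP, 9.6 kcal/mol at B3LYP-D3(BJ)/def2-TZVP, 8.5 kcal/mol at M06-2X/6-31G(d) and 12.5 kcal/mol at ωB97X-D/def2-TZVP.

Now the whole step, from the separate molecules to the product, in the same order of levels. The geometry's own level opens with a -61.7 kcal/mol reaction energy in electronic energy between the separate, relaxed molecules of the two sides at B3LYP-D3(BJ)/def2-SVP in the gas phase. Next stands a -55.7 kcal/mol reaction energy in electronic energy between the separate, relaxed molecules of the two sides at B3LYP-D3(BJ)/def2-TZVP//B3LYP-D3(BJ)/def2-SVP in the gas phase. Then comes a -71.9 kcal/mol reaction energy in electronic energy between the separate, relaxed molecules of the two sides at M06-2X/6-31G(d)//B3LYP-D3(BJ)/def2-SVP in the gas phase. The last entry is a -65.3 kcal/mol reaction energy in electronic energy between the separate, relaxed molecules of the two sides at ωB97X-D/def2-TZVP//B3LYP-D3(BJ)/def2-SVP in the gas phase.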